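Look first at what sits on the reacting atoms of `C1CCC(/[CH:9]=[CH:6]\[CH2:7][O:5][CH:3]=[CH2:8])C1`. O5 joins a vinyl group, C3 and C8, to an allylic chain, C7, C6 and C9. C9 carries a cyclopentyl ring, and the double bond between C6 and C9 is drawn cis. C8 and C7 are both plain methylene carbons.

What has to happen to reach `C1CCC([C@@H:9]([CH2:8][CH:3]=[O:5])[CH:6]=[CH2:7])C1`? C8-C9 forms and O5-C7 breaks. C3-O5 rises to a double bond, and so the ether oxygen ends as the oxygen of an aldehyde. C7-C6 rises to a double bond, which leaves a terminal vinyl group. C8-C3 drops to a single bond, and C6-C9 drops to a single bond. At the transition state the reacting atoms form a ring of six atoms, and its shape is a boat.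

How high would you put the barrier from the drawing alone? The forecaster reasoned that the cis alkene would push the cyclopentyl group into a pseudoaxial place in a chair. It thought that a boat would ease this penalty in part, and that the boat would still pay for its own eclipsing. The electronic help of the alkyl group was expected to be small. The boat barrier should then lie somewhat above that of a plain chair rearrangement of this kind.

And the reaction energy? The forecaster argued that a strong carbonyl double bond and a new carbon-carbon single bond would replace the ether bond and the enol-ether double bond. It expected a small cost from turning an internal alkene into a terminal one.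

Now you need a convention: unless something else is named, an energy here is an electronic energy at ωB97M-V/def2-TZVP on geometries from B3LYP-D3(BJ)/def2-SVP in the gas phase, and a barrier is counted from the reactant at its lowest located minimum. For this boat saddle point the calculation finds a barrier in electronic energy above the reactant at its lowest located minimum at ωB97M-V/def2-TZVP//B3LYP-D3(BJ)/def2-SVP in the gas phase that comes to 38.4 kcal/mol. The blind forecast of 32.0 kcal/mol for the barrier in electronic energy above the reactant at its lowest located minimum at ωB97M-V/def2-TZVP//B3LYP-D3(BJ)/def2-SVP in the gas phase was 6.4 kcal/mol too low. On the energy of the product side, the blind forecast of -17.0 kcal/mol for the reaction energy in electronic energy between the separate, relaxed molecules of the two sides at ωB97M-V/def2-TZVP//B3LYP-D3(BJ)/def2-SVP in the gas phase was 0.1 kcal/mol too high, which counts as a hit.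

From where else can you count? The path's own end gives a second starting point, with a barrier in electronic energy above the minimum at the reactant end of the path at ωB97M-V/def2-TZVP//B3LYP-D3(BJ)/def2-SVP in the gas phase that comes to 38.4 kcal/mol.

What do other levels make of the same geometries? Side by side, the barrier in electronic energy above the reactant at its lowest located minimum in the gas phase, always with the saddle point and the minima on both sides as optimised at B3LYP-D3(BJ)/def2-SVP, comes to 32.5 kcal/mol at B3LYP-D3(BJ)/def2-SVP, 34.4 kcal/mol at B3LYP/6-31G(d), 30.9 kcal/mol at B3LYP-D3(BJ)/def2-TZVP, 38.6 kcal/mol at ωB97X-D/def2-TZVP and 38.4 kcal/mol at ωB97M-V/def2-TZVP. Take the shifts one at a time: set against B3LYP-D3(BJ)/def2-SVP, B3LYP/6-31G(d)//B3LYP-D3(BJ)/def2-SVP raises the barrier, counted from the reactant at its lowest located minimum, by 1.9 kcal/mol, both in electronic energy in the gas phase. With the other basis, set against B3LYP-D3(BJ)/def2-SVP, B3LYP-D3(BJ)/def2-TZVP//B3LYP-D3(BJ)/def2-SVP lowers the barrier, counted from the reactant at its lowest located minimum, by 1.6 kcal/mol, both in electronic energy in the gas phase. Finally, set against B3LYP-D3(BJ)/def2-SVP, ωB97X-D/def2-TZVP//B3LYP-D3(BJ)/def2-SVP raises the barrier, counted from the reactant at its lowest located minimum, by 6.1 kcal/mol, both in electronic energy in the gas phase.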